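In the step `C[C:2](=O)[N:8](O)[C:3](=O)[OH:1]>>C[C:2](=O)[OH:1].O=[C:3]=[N:8]O`, nitrogen N8 bears three groups: a hydroxyl group, an acetyl group attached through its carbonyl carbon C2, and a carboxyl group attached through its carbonyl carbon C3. Its class: steps of two public data sets, computed anew, in which bonds between the same elements form, break and change their order in the same pattern. The reactant is one open-chain molecule with no ring as drawn, and N8 carries no hydrogen. Besides N8, C2 bears a methyl group and a doubly bonded oxygen. Besides N8, C3 bears a doubly bonded oxygen and the hydroxyl oxygen O1, which keeps its hydrogen on both sides of the equation. The two carbonyl carbons are linked through N8, and O1 is separated from C2 by C3 and N8 as drawn. The hydroxyl group on N8, the methyl group on C2 and the doubly bonded oxygens on C2 and C3 stay attached where they are drawn, and none of their bonds stands among the changes. Two bonds break in this step: C3-O1 breaks and N8-C2 breaks. One bond forms, C2-O1, and N8-C3 rises to a double bond. One molecule therefore becomes two. At the saddle point, the four reacting atoms O1, C2, C3 and N8 form a ring of four atoms. The new C2-O1 bond gives C2 a hydroxyl group in acetic acid, `CC(=O)O`. The new double bond N8-C3 leaves C3 with two double bonds, to oxygen and to N8, in the hydroxy isocyanate `O=C=NO`. Electronic energies in the gas phase, barriers from the minimum at the reactant end of the path; both levels on geometries from B3LYP-D3(BJ)/def2-SVP. This step's barrier reads 62.5 kcal/mol at B3LYP/def2-SVP and 62.1 kcal/mol at B3LYP-D3(BJ)/def2-SVP, a move by -0.4 kcal/mol. The class's own record, 143 steps computed alike: a median move of -0.3 kcal/mol, eight of ten from -1.0 kcal/mol to +0.3 kcal/mol: this step lies inside that span. A small median move, -0.3 kcal/mol: what counts on a next step of this class computed alike is the allowance, 0.7 kcal/mol around the barrier at B3LYP/def2-SVP with the median added: it held in eight of ten or more of these steps. This step's own sum, 62.2 kcal/mol, misses its barrier at B3LYP-D3(BJ)/def2-SVP by 0.1 kcal/mol: within the allowance; without the median added the miss is 0.4 kcal/mol; this step is one of the 143 steps counted.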